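The bonds at stake: in `FC(F)(F)c1cccc([C@H:3]([CH:6]=[CH2:1])[S:4][C:2]#[N:7])c1>>FC(F)(F)c1cccc(/[CH:3]=[CH:6]/[CH2:1][N:7]=[C:2]=[S:4])c1`, N7-C1 forms and S4-C3 breaks. Let us read both ends slowly. On the left, C3 carries the aryl ring with its trifluoromethyl group, the vinyl unit of C6 and C1, and S4. S4 is joined to the cyano carbon C2, which is triply bonded to N7. On the right, C1 is a methylene end bonded to N7, and N7, C2 and S4 stand in a chain of two double bonds. C2-S4 rises to a double bond. C3-C6 rises to a double bond, and C6-C1 drops to a single bond. N7-C2 is drawn triple on the left and double on the right.

The step drawn here, read from left to right, is a [3,3]-sigmatropic rearrangement of an allylic cyanate or thiocyanate to an isocyanate or isothiocyanate.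

Tracing the atoms on the board, we have C1, C6, C3, S4, C2 and N7 as the reacting set, and at the saddle point they form a ring of six atoms. The saddle point and the minima on both sides are optimised at B3LYP-D3(BJ)/def2-SVP in the gas phase. Every other level here is a single point on those structures. So we have open questions. How high is the barrier at the level of the optimisation? And what number does each other level give for this same step?

The setting, unless another is named: electronic energy, B3LYP-D3(BJ)/def2-SVP, the gas phase, with a barrier measured from the reactant at its lowest located minimum.

We start at the level of the optimisation, where the calculation gives a barrier that comes to 12.5 kcal/mol in electronic energy above the reactant at its lowest located minimum at B3LYP-D3(BJ)/def2-SVP in the gas phase. The step from end to end comes out with a -17.4 kcal/mol reaction energy in electronic energy between the reactant and the product, each at its lowest located minimum at B3LYP-D3(BJ)/def2-SVP in the gas phase.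

Next on the board is B3LYP/def2-SVP, a single point on those structures. It yields a barrier that comes to 11.9 kcal/mol in electronic energy above the reactant at its lowest located minimum at B3LYP/def2-SVP//B3LYP-D3(BJ)/def2-SVP in the gas phase. For the whole step we write down a -21.6 kcal/mol reaction energy in electronic energy between the reactant and the product, each at its lowest located minimum at B3LYP/def2-SVP//B3LYP-D3(BJ)/def2-SVP in the gas phase. Setting these two barriers side by side, at B3LYP-D3(BJ)/def2-SVP, in electronic energy, the D3(BJ) dispersion term moves the barrier, counted from the reactant at its lowest located minimum, by 0.6 kcal/mol: the two values count as about the same.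

Then we change the basis set, with B3LYP-D3(BJ)/def2-TZVP as the next single point. Here the step shows a barrier that comes to 12.7 kcal/mol in electronic energy above the reactant at its lowest located minimum at B3LYP-D3(BJ)/def2-TZVP//B3LYP-D3(BJ)/def2-SVP in the gas phase. From end to end it carries a -12.7 kcal/mol reaction energy in electronic energy between the reactant and the product, each at its lowest located minimum at B3LYP-D3(BJ)/def2-TZVP//B3LYP-D3(BJ)/def2-SVP in the gas phase. Placing this beside the level of the optimisation, in electronic energy in the gas phase, the change from B3LYP-D3(BJ)/def2-SVP to B3LYP-D3(BJ)/def2-TZVP//B3LYP-D3(BJ)/def2-SVP moves the barrier, counted from the reactant at its lowest located minimum, by 0.2 kcal/mol: the two values count as about the same. Outside that comparison, ωB97M-V/def2-TZVP, which benchmarks usually find more accurate, gives this step a barrier of 22.7 kcal/mol and a reaction energy of -8.1 kcal/mol on the same geometries.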